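`CO[Si](OC)(OC)[C@@H:9]([O:2][CH:8]=[CH2:4])[CH:6]=[CH2:7]`

Put trimethoxysilyl on C9 in place of 4-pyridyl: what happens to the barrier, and which of the bonds at the saddle point registers the change?

Here is the trimethoxysilyl member, labels on the reacting atoms: `CO[Si](OC)(OC)[C@@H:9]([O:2][CH:8]=[CH2:4])[CH:6]=[CH2:7]>>CO[Si](OC)(OC)/[CH:9]=[CH:6]/[CH2:7][CH2:4][CH:8]=[O:2]`. And the 4-pyridyl member: `c1cc([C@@H:9]([O:2][CH:8]=[CH2:4])[CH:6]=[CH2:7])ccn1>>c1cc(/[CH:9]=[CH:6]/[CH2:7][CH2:4][CH:8]=[O:2])ccn1`.

Reading the drawings: C4-C7 forms and O2-C9 breaks. C8-O2 rises to a double bond, and so does C9-C6. C4-C8 drops to a single bond, and so does C6-C7. The one difference between the members is the group on C9. C9 itself is a reacting atom: it loses its bond to O2. The group sits directly on that atom, and C7, the carbon that gains a bond, stands two bonds away from C9 through C6.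

Three things are open. How high is each barrier? Does O2-C9, on the carbon that carries the group, stretch differently from one member to the other? And does C4-C7, two bonds off, register anything at all?

Conventions for these notes: energies are given in electronic energy at ωB97M-V/def2-TZVP//B3LYP-D3(BJ)/def2-SVP in the gas phase and a barrier is counted from the reactant at its lowest located minimum, unless something else is named. Now the barrier: going from the 4-pyridyl member to the trimethoxysilyl member lowers the barrier in electronic energy above the reactant at its lowest located minimum at ωB97M-V/def2-TZVP//B3LYP-D3(BJ)/def2-SVP in the gas phase by 1.9 kcal/mol, from 35.8 kcal/mol to 33.9 kcal/mol.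

Next the saddle points, one member at a time. In the 4-pyridyl member the reacting atoms form a ring of six atoms, a boat, and in the trimethoxysilyl member they form a ring of six atoms, a boat. For any talk of how far a bond has come: the bond orders are of Wiberg's kind, in the IAO basis, at B3LYP-D3(BJ)/def2-SVP.

Start at the carbon that carries the group, with O2-C9. The two members are about the same in the O2-C9 distance and the mean share of their change in bond order that the two forming and breaking bonds have made, all at the transition state. The optimised structures show 2.60 Å for C4-C7 and 2.01 Å for O2-C9 at the transition state of the 4-pyridyl member and 2.54 Å for C4-C7 and 2.02 Å for O2-C9 at the transition state of the trimethoxysilyl member.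

Now C4-C7, the new bond. C4-C7 at the transition state of the 4-pyridyl member, 2.60 Å, is longer than that bond at the transition state of the trimethoxysilyl member, 2.54 Å.

Which of the two bonds has come further within each member? O2-C9 is further along than C4-C7 at the transition state of the 4-pyridyl member, and at the transition state of the trimethoxysilyl member, C4-C7 is less advanced than O2-C9.

How evenly do the bonds change? The synchronicity at the transition state of the 4-pyridyl member, 0.51, is smaller than that at the transition state of the trimethoxysilyl member, 0.57.

Where along the path does the saddle point sit? The transition state is central in both members.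

Where does each step end, with the aldehyde at C8 and the new double bond at C9-C6 in place? The reaction energy in electronic energy between the reactant and the product, each at its lowest located minimum at ωB97M-V/def2-TZVP//B3LYP-D3(BJ)/def2-SVP in the gas phase for the 4-pyridyl member, -19.8 kcal/mol, is higher than that for the trimethoxysilyl member, -21.3 kcal/mol.

Back to the barrier for a second reading: the barrier in electronic energy above the reactant at its lowest located minimum at B3LYP-D3(BJ)/def2-SVP in the gas phase for the 4-pyridyl member, 28.1 kcal/mol, is higher than that for the trimethoxysilyl member, 26.5 kcal/mol.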